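As drawn, an aryl ring sits on one end of the azide and a methoxymethyl group on one carbon of the alkene: `Clc1ccc([N:9]=[N+:7]=[N-:3])cc1.COC[CH:2]=[CH2:6]>>COC[C@@H:2]1[N:9](c2ccc(Cl)cc2)[N:7]=[N:3][CH2:6]1`. The step drawn here, read from left to right, is a 1,3-dipolar cycloaddition of an azide to an alkene. The azide is a chain of three nitrogens, N9, N7 and N3. N9 carries the phenyl ring, which bears a chlorine para to that nitrogen. N7, in the middle of the chain, has a formal positive charge, and N3, at the free end, has a formal negative charge. The alkene is an allyl methyl ether: C2 carries one hydrogen and the methoxymethyl group, whose methylene joins C2 to the ether oxygen, and C6 is a methylene end with two hydrogens. Two bonds form, N9-C2 and N3-C6. The nitrogen bearing the aryl ring is attached in this way to the substituted alkene carbon, and the free end of the azide to the methylene end. N9-N7 drops to a single bond, and C2-C6 drops to a single bond. The product is a ring of five atoms, C2, N9, N7, N3 and C6, with no formal charge on any of them. C2 is a stereocentre in the product, with hydrogen, the methoxymethyl group, N9 and C6 as its four substituents, and the drawing gives it one configuration.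

Every barrier here is an electronic energy at B3LYP-D3(BJ)/def2-SVP; the structures are the gas-phase ones throughout, and a solvent model is laid on them in single-point calculations; the zero of every barrier is the separated molecules. For this step the calculation gives a barrier of 10.2 kcal/mol in the gas phase and of 11.1 kcal/mol in a conductor-like polarizable continuum model of toluene, a shift of +0.9 kcal/mol with the change of medium. With 759 steps of this class counted, the shift of the barrier has +0.9 kcal/mol as its median and +0.4 kcal/mol to +1.6 kcal/mol as the span of eight in ten; this step belongs to those counted and lies within that span. For a further step that belongs to this class, add 0.9 kcal/mol to its barrier in the gas phase to estimate the one in the conductor-like model of toluene; the margin that goes with the estimate is 0.7 kcal/mol (so far does the span reach from its median); the margin speaks of the shift alone and leaves open whether the continuum model is right; more than half of the median shift is margin here (0.7 kcal/mol of 0.9 kcal/mol): the direction carries to a further step, the size much less so. Put to this step, the rule gives 10.2 kcal/mol plus 0.9 kcal/mol, or 11.1 kcal/mol: to the tenth the barrier computed in the conductor-like model of toluene; had nothing been added, 0.9 kcal/mol would lie between the two.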